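The forecaster thought of a ring closure on seeing the two structures. I follow that thought, then I check it against the calculation.

I write the reaction down once: `[CH:1]#[N+:3][CH2-:2].CO[C:4](C)=[CH2:6]>>CO[C@@:4]1(C)[CH2:2][N:3]=[CH:1][CH2:6]1`. To keep the names straight, partner A is `[CH:1]#[N+:3][CH2-:2]`, which bears C1, C2 and N3, and partner B is `[CH2:6]=[C:4](C)OC`, which bears C4 and C6. I read the drawing. C1 and C2 are the two ends of a three-atom unit with N3 in the middle. C4 carries a methyl group and a methoxy group. C6 is a plain methylene end. C1-C6 forms. C2-C4 forms. The product is a five-membered ring.

Now the forecaster's reasoning. The forecaster reasoned that both molecules bring electron density and that no strong pairing of a giver with a taker would exist. It reasoned that the barrier should still stay small because the three-atom unit would be highly reactive. The forecaster argued that the methoxy group would push density toward C6, so C1 should come close to C6. The forecaster thought that the methyl and methoxy groups would stand in the way at C4, so C2-C4 should remain the longer contact. The forecaster assumed that the three-atom unit would bend at little cost. With a small barrier the saddle point should then come early, and both new contacts should still be long there.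

That is the forecast. I turn to the calculation, geometry before energy.

I look at the C6 end. The optimised saddle point shows a C1-C6 distance of 2.37 Å at the transition state. On this contact, the forecast of 2.15 Å for C1-C6 came out 0.22 Å too short.

I move to the C4 end. Here I find a C2-C4 distance of 2.39 Å. The forecast of 2.45 Å for C2-C4 came out 0.06 Å too long, which counts as a hit.

I set the two side by side: C1-C6 at the transition state, 2.37 Å, and C2-C4, 2.39 Å, are about the same. For scale, the finished ring has a C1-C6 distance of 1.51 Å at the product end of the path and a C2-C4 distance of 1.56 Å.

Lengths are one measure. How far has the bonding itself come? A convention is needed here: bond orders are Wiberg bond orders in the IAO basis and charges are IAO charges, at B3LYP-D3(BJ)/def2-SVP. In the calculation C1-C6 has made 28% of its change in bond order at the transition state, and C2-C4 has made 28% of its change in bond order. As for the sequence, along the path C1-C6 and C2-C4 change together. Where on the path the saddle point lies: the blind forecast that the transition state would be early holds: this is an early transition state.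

Now the energy. I fix the convention before I quote anything: barriers are counted from the complex of the two partners; unless something else is named they are given in electronic energy, in the gas phase, at ωB97M-V/def2-TZVP//B3LYP-D3(BJ)/def2-SVP.

What does it cost to shape each molecule for the saddle point? The three-atom unit has to bend, and the computed price is 15.7 kcal/mol of electronic energy to distort partner A into its transition-state shape at B3LYP-D3(BJ)/def2-SVP in the gas phase. The alkene needs 7.6 kcal/mol of electronic energy to distort partner B into its transition-state shape at B3LYP-D3(BJ)/def2-SVP in the gas phase. Against these stands an electronic interaction energy of -11.1 kcal/mol between the two distorted partners at the transition state at B3LYP-D3(BJ)/def2-SVP in the gas phase.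

What lies at the other end of the path? The ring closure comes with a reaction energy of -66.4 kcal/mol in electronic energy between the minima at the two ends of the path at ωB97M-V/def2-TZVP//B3LYP-D3(BJ)/def2-SVP in the gas phase.

I check other functionals on the same geometry. One of them returns a barrier of 19.7 kcal/mol in electronic energy above the complex of the two partners at M06-2X/def2-TZVP//B3LYP-D3(BJ)/def2-SVP in the gas phase. Another returns a barrier of 19.6 kcal/mol in electronic energy above the complex of the two partners at ωB97X-D/6-311+G(d,p)//B3LYP-D3(BJ)/def2-SVP in the gas phase.

The last item is the climb itself. I commit to the reference value, a barrier of 19.5 kcal/mol in electronic energy above the complex of the two partners at ωB97M-V/def2-TZVP//B3LYP-D3(BJ)/def2-SVP in the gas phase. Set against that, the blind forecast of 9.0 kcal/mol for the barrier in electronic energy above the complex of the two partners at ωB97M-V/def2-TZVP//B3LYP-D3(BJ)/def2-SVP in the gas phase came out 10.5 kcal/mol too low.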